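The question is which bonds change in the step `CC[C:9](=[CH2:5])[CH2:4][O:1][CH-:7][c:6]1ccccc1>>CC[C:9]([CH2:5][C@H:7]([O-:1])[c:6]1ccccc1)=[CH2:4]`, and how high its barrier is.

The reactant `[CH2:5]=[C:9](CC)[CH2:4][O:1][CH-:7][c:6]1ccccc1` has its formal negative charge on C7. That carbon bears one hydrogen, the phenyl ring through C6, and the ether oxygen O1. O1 joins C7 to the methylene carbon C4, and C4 is bonded to C9. C9 bears the ethyl group and a double bond to the methylene end C5. Counting along the chain gives C7, O1, C4, C9, C5: five atoms, with the anionic carbon at one end and the terminal alkene carbon at the other.

In the product `[CH2:4]=[C:9](CC)[CH2:5][C@H:7]([O-:1])[c:6]1ccccc1` these two ends are bonded to each other. C7 holds O1, the phenyl ring, one hydrogen and C5, and the drawing gives it a defined configuration. The formal negative charge stands on O1, which is bonded to C7 alone. C4 bears no oxygen here and has become the methylene end of a double bond to C9, while C5 is a methylene group between C9 and C7. The three carbons C4, C9 and C5 are attached to the rest of the molecule at opposite ends in the two drawings: through C4 to oxygen in the reactant, through C5 to carbon in the product. The ethyl group stays on C9 and the phenyl ring stays on C7. As drawn, one bond forms and one breaks, and the double bond of the three-carbon unit changes place. At the transition state five of the labelled atoms, C5, C7, O1, C4 and C9, form a ring, and C6 stands outside it. How high is the barrier to this passage?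

No structure was relaxed in a solvent: each number there rests on single points at the gas-phase geometries and is set against the gas phase; energies are electronic, at B3LYP-D3(BJ)/def2-SVP, the barrier counted from the minimum at the reactant end of the path; 0.5 kcal/mol or less counts as about the same.

For this rearrangement the calculation gives a barrier of 4.2 kcal/mol in the gas phase.

The saddle point in question is the one with the ring of C5, C7, O1, C4 and C9.

The conductor-like model raises the barrier by 3.4 kcal/mol in acetonitrile and raises it by 1.9 kcal/mol in toluene.

SMD raises the barrier by 4.2 kcal/mol in acetonitrile and raises it by 1.7 kcal/mol in toluene.

The two continuum models part most for acetonitrile: SMD gives a barrier 0.8 kcal/mol higher than the conductor-like model.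

The charges are IAO charges.

The labelled atoms are the ether oxygen O1, the methylene carbons C4 and C5, the ethyl-bearing carbon C9, the anionic carbon C7 and the phenyl ring carbon C6; at them C5-C7 forms, C4-O1 breaks, C9-C4 rises to a double bond and C5-C9 drops to a single bond.

Signs aside, the labelled atoms bear about as much charge at the transition state as at the reactant end of the path.

Of every 100 steps computed alike whose labelled atoms bear about as much charge, signs aside, at the transition state, acetonitrile in the conductor-like model lowers the barrier in 51, leaves it about the same in 33 and raises it in 16: this step is one of the 16 with the higher barrier; in SMD acetonitrile raises this step's barrier.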